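Read from the drawn structures, the diene `C[C:9]1=[CH:2][CH:7]=[CH:4]C1` is a five-membered carbocycle whose conjugated carbons run C9, C2, C7, C4. C9 carries a methyl group and is joined through the ring methylene to C4, which carries only hydrogen. The partner `[CH2:8]=[CH:1][N+](=O)[O-]` is an alkene of two carbons: C1 bears the nitro group, C8 is an unsubstituted methylene end. With labels, the step is `C[C:9]1=[CH:2][CH:7]=[CH:4]C1.O=[N+]([O-])[CH:1]=[CH2:8]>>C[C@:9]12C[C@H:4]([CH:7]=[CH:2]1)[CH2:8][C@H:1]2[N+](=O)[O-]`.

Two bonds form. C9-C1 is a new bond that joins the methyl-bearing carbon of the ring to the nitro-bearing carbon of the alkene, and C4-C8 is a new bond between the two ends that carry no substituent. Within the diene, C9-C2 drops to a single bond, C7-C4 drops to a single bond, and C2-C7 rises to a double bond; in the alkene, C1-C8 drops to a single bond. The product `C[C@]12C=C[C@H](C[C@H]1[N+](=O)[O-])C2` is bicyclic, with methyl and nitro groups on neighbouring carbons. At the saddle point the reacting atoms form a ring of six atoms, and the arrangement located is the exo one. The saddle point and the minima on both sides were optimised at B3LYP-D3(BJ)/def2-SVP in the gas phase; every other level enters as a single-point evaluation on those structures.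

What remains open is quantitative. How high is the barrier at the level that produced the geometries? What does each of the other levels return for it, and for the reaction energy? A convention is needed before any value: unless something else is named, an energy here is an electronic energy at B3LYP-D3(BJ)/def2-SVP in the gas phase, and a barrier is counted from the separated molecules.

At the geometry's own level the calculation finds a 1.3 kcal/mol barrier in electronic energy above the separated molecules at B3LYP-D3(BJ)/def2-SVP in the gas phase. It is accompanied by a -32.6 kcal/mol reaction energy in electronic energy between the separate, relaxed molecules of the two sides at B3LYP-D3(BJ)/def2-SVP in the gas phase.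

The levels that share the name of this functional come next. One single point yields a 10.2 kcal/mol barrier in electronic energy above the separated molecules at B3LYP/6-31G(d)//B3LYP-D3(BJ)/def2-SVP in the gas phase. Set against the geometry's own level, in electronic energy in the gas phase, the change from B3LYP-D3(BJ)/def2-SVP to B3LYP/6-31G(d)//B3LYP-D3(BJ)/def2-SVP raises the barrier, counted from the separated molecules, by 8.8 kcal/mol. The reaction energy there is a -23.5 kcal/mol reaction energy in electronic energy between the separate, relaxed molecules of the two sides at B3LYP/6-31G(d)//B3LYP-D3(BJ)/def2-SVP in the gas phase.

With the dispersion-corrected functional and the other basis set, the computed result is a 6.1 kcal/mol barrier in electronic energy above the separated molecules at B3LYP-D3(BJ)/def2-TZVP//B3LYP-D3(BJ)/def2-SVP in the gas phase. For this pair of levels, in electronic energy in the gas phase, the change from B3LYP-D3(BJ)/def2-SVP to B3LYP-D3(BJ)/def2-TZVP//B3LYP-D3(BJ)/def2-SVP raises the barrier, counted from the separated molecules, by 4.8 kcal/mol. Alongside it stands a -24.8 kcal/mol reaction energy in electronic energy between the separate, relaxed molecules of the two sides at B3LYP-D3(BJ)/def2-TZVP//B3LYP-D3(BJ)/def2-SVP in the gas phase.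

The remaining level carries a different functional name. Its single point returns an 8.7 kcal/mol barrier in electronic energy above the separated molecules at M06-2X/def2-TZVP//B3LYP-D3(BJ)/def2-SVP in the gas phase, with a -32.1 kcal/mol reaction energy in electronic energy between the separate, relaxed molecules of the two sides at M06-2X/def2-TZVP//B3LYP-D3(BJ)/def2-SVP in the gas phase. Relative to the level of the geometries, in electronic energy in the gas phase, the change from B3LYP-D3(BJ)/def2-SVP to M06-2X/def2-TZVP//B3LYP-D3(BJ)/def2-SVP raises the barrier, counted from the separated molecules, by 7.3 kcal/mol.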